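`O=C(C[C:8](CC(=O)C(F)(F)F)=[O+:9][O-:6])C(F)(F)F`

We start at C8, the carbon at the centre of the drawing. It carries two identical arms, and each arm is a methylene group leading to a carbonyl group that bears a trifluoromethyl group. C8 is double-bonded to O9, which carries a formal plus charge. O9 is joined to O6, which carries a formal minus charge. With those groups in place, we can write the step on the board: `O=C(C[C:8](CC(=O)C(F)(F)F)=[O+:9][O-:6])C(F)(F)F>>O=C(C[C:8]1(CC(=O)C(F)(F)F)[O:9][O:6]1)C(F)(F)F`. The step drawn here, read from left to right, is a closure of a carbonyl oxide to a dioxirane. On the right-hand side, C8, O9 and O6 make a three-membered ring, and both formal charges are gone. The new bond C8-O6 forms, and C8-O9 drops to a single bond. The two arms look the same on both sides of the arrow.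

Our geometries come from one level: the saddle point and the minima on both sides are optimised at B3LYP-D3(BJ)/def2-SVP, and every other level we look at is a single point on those geometries. What do we want to know? How high is the barrier to this closure? How much energy lies between the two sides? How far do these numbers differ from level to level?

Energies are given in electronic energy at B3LYP-D3(BJ)/def2-SVP in the gas phase, unless something else is named, and a barrier is counted from the reactant at its lowest located minimum. We begin with the level of the geometries, where the closure has a barrier of 24.8 kcal/mol in electronic energy above the reactant at its lowest located minimum at B3LYP-D3(BJ)/def2-SVP in the gas phase. For the two sides, the calculation has a reaction energy in electronic energy between the separate, relaxed molecules of the two sides at B3LYP-D3(BJ)/def2-SVP in the gas phase that comes to -19.3 kcal/mol.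

Next comes the same level with the dispersion term left out. Here we read a barrier of 25.3 kcal/mol in electronic energy above the reactant at its lowest located minimum at B3LYP/def2-SVP//B3LYP-D3(BJ)/def2-SVP in the gas phase. Beside it we write a reaction energy in electronic energy between the separate, relaxed molecules of the two sides at B3LYP/def2-SVP//B3LYP-D3(BJ)/def2-SVP in the gas phase that comes to -19.7 kcal/mol. At B3LYP-D3(BJ)/def2-SVP, in electronic energy, the D3(BJ) dispersion term moves the barrier, counted from the reactant at its lowest located minimum, by 0.5 kcal/mol, which counts as about the same.

Now we put the dispersion term back and take another basis set. On the same structures we have a barrier of 23.8 kcal/mol in electronic energy above the reactant at its lowest located minimum at B3LYP-D3(BJ)/6-31G(d)//B3LYP-D3(BJ)/def2-SVP in the gas phase. Beside it we write a reaction energy in electronic energy between the separate, relaxed molecules of the two sides at B3LYP-D3(BJ)/6-31G(d)//B3LYP-D3(BJ)/def2-SVP in the gas phase that comes to -20.0 kcal/mol.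

Our last level has another functional and another basis set at once. For the closure we now have a barrier of 24.6 kcal/mol in electronic energy above the reactant at its lowest located minimum at ωB97X-D/6-311+G(d,p)//B3LYP-D3(BJ)/def2-SVP in the gas phase. Beside it we write a reaction energy in electronic energy between the separate, relaxed molecules of the two sides at ωB97X-D/6-311+G(d,p)//B3LYP-D3(BJ)/def2-SVP in the gas phase that comes to -22.7 kcal/mol. In electronic energy in the gas phase, the change from B3LYP-D3(BJ)/def2-SVP to ωB97X-D/6-311+G(d,p)//B3LYP-D3(BJ)/def2-SVP moves the barrier, counted from the reactant at its lowest located minimum, by 0.2 kcal/mol, which counts as about the same.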